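What could a forecaster see here, and what was hidden? Visible were the two drawn molecules, the product and the list of bonds that change. Hidden was every energy, every length and every bond order. To fix the names: partner A is `Cl[C:8]1=[CH:4][CH:9]=[CH:6]C1`, which bears C4, C6, C8 and C9, and partner B is `N#C[C:3]#[C:2]C#N`, which bears C2 and C3. The whole reaction is `Cl[C:8]1=[CH:4][CH:9]=[CH:6]C1.N#C[C:3]#[C:2]C#N>>N#C[C:3]1=[C:2](C#N)[C@@H:6]2C[C@@:8]1(Cl)[CH:4]=[CH:9]2`.

The structures alone say this. Partner A is a five-membered ring with a chlorine atom on C8. In partner B a cyano group sits on each of C2 and C3. C8-C3 forms and C6-C2 forms, so a bicyclic product closes.

How did the reasoning run from there? The forecaster reasoned that the two cyano groups pull electron density out of the triple bond and should make it very reactive. It reasoned that the cyclic diene is already locked in the arrangement it needs, so the cost of getting ready should be small. The barrier was therefore expected to lie well below that of a plain diene with a plain alkyne. The forecaster thought that the chlorine-bearing end is the more substituted one, so the bond to C8 should be the longer of the two new bonds at the saddle point. The forecaster argued that a low barrier and a strong release of energy should go with a transition state that looks like the starting molecules.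

What has to be known first? Whether there is a single saddle point at all. According to the calculation, the path runs in one stage, and the saddle point carries a single imaginary frequency of 377i cm-1. The reacting atoms there form a ring of six atoms.

Next the geometry, one bond at a time. How long is the bond to the chlorine-bearing carbon? The optimised structure has a C8-C3 distance of 2.39 Å at the transition state. On this length, the forecast of 2.35 Å for C8-C3 came out 0.04 Å too short, which counts as a hit. And the other new bond? The same structure shows a C6-C2 distance of 2.14 Å. The forecast of 2.15 Å for C6-C2 came out 0.01 Å too long, which counts as a hit. For scale, the path ends with a C8-C3 distance of 1.55 Å at the product end of the path and a C6-C2 distance of 1.55 Å.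

A length says nothing yet about cost, and an energy needs a convention. Here energies are given in electronic energy at ωB97M-V/def2-TZVP//B3LYP-D3(BJ)/def2-SVP in the gas phase, unless something else is named, and a barrier is counted from the separated molecules. How much does the answer depend on the method? Across the methods tried, the barrier in electronic energy above the separated molecules in the gas phase, always with the saddle point and the minima on both sides as optimised at B3LYP-D3(BJ)/def2-SVP, comes to 7.2 kcal/mol at B3LYP-D3(BJ)/def2-SVP, 16.1 kcal/mol at B3LYP/6-31G(d), 12.2 kcal/mol at M06-2X/def2-TZVP, 4.6 kcal/mol at PBE0-D3(BJ)/def2-SVP and 11.7 kcal/mol at ωB97M-V/def2-TZVP. The value to be judged is a barrier of 11.7 kcal/mol in electronic energy above the separated molecules at ωB97M-V/def2-TZVP//B3LYP-D3(BJ)/def2-SVP in the gas phase. Against it, the blind forecast of 12.0 kcal/mol for the barrier in electronic energy above the separated molecules at ωB97M-V/def2-TZVP//B3LYP-D3(BJ)/def2-SVP in the gas phase came out 0.3 kcal/mol too high, which counts as a hit. The product side lies at a reaction energy of -42.8 kcal/mol in electronic energy between the separate, relaxed molecules of the two sides at ωB97M-V/def2-TZVP//B3LYP-D3(BJ)/def2-SVP in the gas phase.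

What remains is where along the way the saddle point sits. That needs bond orders, and a definition of them: by bond order is meant the Wiberg bond order in the IAO basis, by charge the IAO charge, at B3LYP-D3(BJ)/def2-SVP. Bond by bond, C8-C3 has made 25% of its change in bond order at the transition state, and C6-C2 has made 37% of its change in bond order. As a single figure, the two forming bonds have made 31% of their change in bond order on average. Does charge move between the molecules at that point? In the computed charges, partner A has given up 0.26 e of charge at the transition state. As to the place of the transition state, the blind forecast that the transition state would be early holds: the saddle point is early.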